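`C[C@H](C[CH2:8][N:5]1[CH2:1][CH2:4][CH2:7][C@@H:6]([CH2:3]c2ccc(F)cc2)[CH2:2]1)NC(=O)Nc1cc(Br)cc(-c2nnnn2C)c1`

You asked what it costs this ring to leave its chair, and the answer starts with what hangs on it: C3 on C6 carries a fluorophenyl ring, and C8 on N5 opens a carbon chain that runs out to a urea, a bromophenyl ring and a methyl tetrazole. Here is the whole molecule: `C[C@H](C[CH2:8][N:5]1[CH2:1][CH2:4][CH2:7][C@@H:6]([CH2:3]c2ccc(F)cc2)[CH2:2]1)NC(=O)Nc1cc(Br)cc(-c2nnnn2C)c1`. The moving part is the ring C1-C4-C7-C6-C2-N5, with N5 as its only nitrogen and C6 as its only carbon with a side group. No bond forms or breaks: this is a piperidine ring moving out of its chair. Everything beyond C3 and C8 rides along with that motion. Both energies and geometries rest on a neural network potential, OrbMol v2. Now place the side groups on the ring. C3 on C6 is equatorial and C8 on N5 is axial in the starting chair. Whether this chair is the lower of the two was not computed. The ring sets out as a chair and ends as a twist-boat.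

A forecaster saw only this drawing and the motion. The forecaster began from the usual costs for a plain nitrogen ring, both for reaching its crest and for holding its twist-boat, and then adjusted them for this start. The axial chain through C8 pressed on axial hydrogens across the ring, and the forecaster judged that much of that strain would be released as the ring twisted and the nitrogen flattened a little, trimming both the barrier and the end energy. The fluorobenzyl group through C3 could stay pseudo-equatorial in a well-chosen twist-boat, adding only a small penalty from gauche contacts and eclipsing along C6-C7 and C6-C2 at the crest. The urea, tetrazole and bromophenyl end was treated mainly as a spectator far from the ring. In the gas phase, though, a urea hydrogen might reach the nitrogen lone pair or fold over the fluorophenyl ring, and the forecaster let such contacts add a little back. On balance, the forecaster settled on a barrier and an end energy both somewhat under those of the parent ring.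

Now set that forecast beside the calculation. Barriers start from the starting form, as gas-phase electronic energy, save where noted. To reach the top, the ring pays a 10.3 kcal/mol barrier in electronic energy. A single initial conformer lies behind the barrier. Adding heat and vibration to the account gives a free energy barrier of 10.7 kcal/mol at 298 K (Grimme's treatment of low modes). For the barrier in electronic energy the forecast stood at 9.0 kcal/mol, 1.3 kcal/mol too low. Next comes the place where the ring settles. The end lies 6.0 kcal/mol above the start in electronic energy. For end minus start in electronic energy the guess was 3.5 kcal/mol, 2.5 kcal/mol too low. In free energy at 298 K, end minus start is 6.1 kcal/mol. From the twist-boat, the ring faces a barrier of 4.3 kcal/mol in electronic energy for the way back. Two geometric readings finish the picture, the first for the ring and the second for its nitrogen. In the chair the total pucker of the ring is 0.55 Å, at the top 0.55 Å, in the twist-boat 0.74 Å. The angle sum at N5 is about 335° in the chair, 335° at the top and about 335° in the twist-boat. The potential mimics ωB97M-V in def2-TZVPD. That completes the answer to your question, with a boundary to keep in mind. This is the first leg of a ring inversion; the way on to the other chair was not computed.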